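`N#C[C:1]1=[C:3](c2ccc([N+](=O)[O-])cc2)[C@H:7]2O[C@@H:6]1[CH:2]=[CH:8]2>>N#C[C:1]#[C:3]c1ccc([N+](=O)[O-])cc1.o1[cH:7][cH:8][cH:2][cH:6]1`

`N#C[C:1]1=[C:3](c2ccccc2Cl)[C@H:7]2O[C@@H:6]1[CH:2]=[CH:8]2>>N#C[C:1]#[C:3]c1ccccc1Cl.o1[cH:7][cH:8][cH:2][cH:6]1`

The two reactions shown share their class: either one, taken from left to right as drawn, is a retro-Diels-Alder loss of an alkyne from a 7-oxanorbornadiene to a furan.

In the 4-nitrophenyl member and the 2-chlorophenyl member alike, one bicyclic molecule stands on the left-hand side and two molecules stand on the right-hand side. The left-hand molecule has a carbon ring running through C1, C3, C7, C8, C2 and C6, with an oxygen atom bridging C6 and C7. C1 carries the cyano group and is double-bonded to C3, and a second double bond joins C2 and C8. On the right-hand side stand an alkyne, with a triple bond between C1 and C3, and furan, whose ring holds the oxygen atom, C7, C8, C2 and C6. The bonds C7-C3 and C6-C1 break. C1-C3 is double on the left-hand side and triple on the right-hand side. C7-C8 and C2-C6 each rise to a double bond, and C8-C2 drops to a single bond.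

The one group changed from member to member is the aryl group on C3. On both sides of each reaction it is bonded directly to C3, an atom whose bonds change; on the right-hand side C3 is an end of the triple bond. In the 4-nitrophenyl member, the nitro group stands on the ring carbon opposite the one bonded to C3. In the 2-chlorophenyl member, the chlorine atom stands on the ring carbon next to the one bonded to C3. Neither of these two substituents is bonded to an atom whose bonds change.

What is compared throughout is the electronic reaction energy at B3LYP-D3(BJ)/def2-SVP; the structures of reactants and products were optimised once, in the gas phase, and both media use them; which member has the lower, that is the more negative, reaction energy is said only for differences above 1.0 kcal/mol; both reaction energies are defined alike: the difference between the separate, relaxed molecules of the two sides, with the left-hand side subtracted. In the gas phase the reaction energy of the 4-nitrophenyl member is 14.4 kcal/mol and that of the 2-chlorophenyl member 13.5 kcal/mol: too close to call, the difference being 0.9 kcal/mol. The 4-nitrophenyl member has a reaction energy of 15.1 kcal/mol in a conductor-like polarizable continuum model of toluene, the 2-chlorophenyl member one of 13.7 kcal/mol: the 2-chlorophenyl member is lower in reaction energy by 1.4 kcal/mol. On paper, the 2-chlorophenyl member's reaction forwards and the 4-nitrophenyl member's backwards add up to an exchange, whose energy is the 2-chlorophenyl member's reaction energy less the 4-nitrophenyl member's. As the medium changes, the 4-nitrophenyl member's reaction energy shifts by +0.7 kcal/mol, the 2-chlorophenyl member's by +0.2 kcal/mol; the difference reads -0.9 kcal/mol in the gas phase and -1.4 kcal/mol in the conductor-like model of toluene and so changes by 0.5 kcal/mol. Within the class (202 counted pairs from 157 reactions), by size, reaction energies shift by 0.6 kcal/mol in the median and differences change by 0.2 kcal/mol; eight in ten differences change by no more than 0.4 kcal/mol; for the 108 pairs that can be ranked in the gas phase, the ranking in the conductor-like model of toluene is the same in 101, reversed in none and too close to call in 7; this pair was itself counted. In the case of one more pair from this class, the difference in the gas phase serves as the estimate in the conductor-like model of toluene, to within 0.4 kcal/mol eight times out of ten; the ranking is kept in 101 of 108 ranked pairs; for a single reaction energy the median shift is 0.6 kcal/mol, two times the difference's 0.2 kcal/mol or more; the 0.4 kcal/mol reflects how the differences scatter, not how accurate the continuum model is. This pair's own difference changes by 0.5 kcal/mol between the two settings, outside the rule's 0.4 kcal/mol; the call is too close in the gas phase; in the conductor-like model of toluene the lower reaction energy belongs to the 2-chlorophenyl member.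

How often such an estimate holds was counted on some computed cases of the class; for further cases it may hold less often.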